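Which bonds have to be made and broken in `O=[CH:3][CH2:7][C@H]1CO1>>[H][H].O=[C:3]=[CH:7][C@H]1CO1`? H3-H7 has to be made, and C3-H3 and C7-H7 have to be broken. Steps of two public data sets, computed anew, with the same pattern of forming, breaking and order-changing bonds between the same elements make up its class.

Now, what are you looking at? The reactant is an aldehyde with an epoxide on its chain. C3 is the aldehyde carbon: it carries a double bond to oxygen, the hydrogen H3 and a single bond to C7. C7 is a methylene carbon: it carries H7, a second hydrogen that has no label, and a single bond to a carbon of the three-membered ring. That ring holds two carbons and one oxygen. The ring carbon joined to C7 is a stereocentre and bears one hydrogen; the other ring carbon is a methylene.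

Where do the two departing hydrogens sit? H3 sits on C3 and H7 sits on C7, so they come from neighbouring carbons of the chain, and neither sits on the ring. What do you get from them? One product is the hydrogen molecule. The other is a ketene: C3-C7 rises to a double bond, C3 now bears two double bonds and no hydrogen, and C7 bears one hydrogen and the ring. Which atoms take part at the saddle point? The reacting atoms form a ring of four atoms there: C3, H3, H7 and C7. And the rest of the molecule? The three-membered ring and its stereocentre appear unchanged on both sides of the arrow.

Barriers from the minimum at the reactant end of the path, in electronic energy, in the gas phase, on geometries optimised at B3LYP-D3(BJ)/def2-SVP. From M06-2X/def2-TZVP to ωB97M-V/def2-TZVP this step's barrier goes from 82.2 kcal/mol to 81.8 kcal/mol: by -0.4 kcal/mol. The class's own record, 89 steps computed alike: a median move of -0.5 kcal/mol, eight of ten from -2.1 kcal/mol to +0.2 kcal/mol: this step lies inside that span. A small median move, -0.5 kcal/mol: what counts on a next step of this class computed alike is the allowance, 1.6 kcal/mol around the barrier at M06-2X/def2-TZVP with the median added: it held in eight of ten or more of these steps. For this step too the sum came within the allowance: 81.7 kcal/mol, 0.1 kcal/mol from its barrier at ωB97M-V/def2-TZVP; without the median added the miss is 0.4 kcal/mol; this step is one of the 89 steps counted.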